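Note to self, start at the drawing: in `Cl[C:3]1=[C:5](C2CC2)[O:2][C:9](=[O:8])[C:7]1=[O:6]>>[O+:8]#[C-:9].Cl[C:3]([C:5](C1CC1)=[O:2])=[C:7]=[O:6]` a chlorine sits on C3, a cyclopropyl group on C5, and carbonyl oxygens on C7 (O6) and C9 (O8). The step drawn here, read from left to right, is a loss of carbon monoxide from a furan-2,3-dione to an alpha-oxoketene.

The reactant `[O:8]=[C:9]1[O:2][C:5](C2CC2)=[C:3](Cl)[C:7]1=[O:6]` is a five-membered ring of four carbons and one oxygen, with one ring double bond and two adjacent carbonyl groups. O2 is the ring oxygen, bridging C5 and C9, and C3=C5 is the ring double bond.

On the right stand two molecules. `[C-:9]#[O+:8]` is carbon monoxide, made of C9 and O8. `[O:6]=[C:7]=[C:3](Cl)[C:5](=[O:2])C1CC1` is an open chain: the ketene carbon C7, carrying O6, is joined to C3, which carries the chlorine and is bonded to the ketone carbon C5, with O2 as the ketone oxygen.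

Gone on the product side are O2-C9 and C9-C7, the two ring bonds at C9. No pair of atoms is newly joined. The new double bonds lie between atoms already bonded: C7-C3 rises to a double bond, O2-C5 rises to a double bond, and C3-C5 drops to a single bond. C9-O8, a double bond in the reactant, is a triple bond in carbon monoxide.

Reaction energies are differences between the separate, relaxed molecules of the two sides; electronic energies in the gas phase are used throughout; the two levels differ in how the energy is computed, not in the structures: the geometries are those of B3LYP-D3(BJ)/def2-SVP. From B3LYP-D3(BJ)/def2-SVP to B3LYP-D3(BJ)/def2-TZVP this step's reaction energy goes from 25.6 kcal/mol to 19.8 kcal/mol; that is a shift of -5.8 kcal/mol. Over 350 counted steps of this class, the same change of level shifts the reaction energy by -6.6 kcal/mol in the median, by -7.7 kcal/mol to -6.1 kcal/mol in eight of ten; among those counted, this step lies over that span. As to a further step of the class, take 6.6 kcal/mol off its reaction energy at B3LYP-D3(BJ)/def2-SVP to estimate the one at B3LYP-D3(BJ)/def2-TZVP, usually to within 1.1 kcal/mol (how far that span reaches from its median); what the margin covers is the shift's spread among the counted steps, not the error of either level. This step by the rule: 25.6 kcal/mol less 6.6 kcal/mol comes to 19.0 kcal/mol; the value computed at B3LYP-D3(BJ)/def2-TZVP is 19.8 kcal/mol, a gap of 0.8 kcal/mol, inside the margin; since the margin is the span's longer side, a step beyond the end nearer the median can still lie inside it.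

How often such an estimate holds was counted on some computed cases of the class; for further cases it may hold less often.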